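What barrier and what reaction energy does this step have at each of several levels of theory, all on the same optimised geometries?

In `CC(=O)N[c:3]1[cH:2][cH:5][cH:8]o1`, a five-membered ring with one oxygen, the acetamido group stands on C3, which is bonded to the ring oxygen and to C2. The other carbon next to the ring oxygen, C8, carries a hydrogen, and C5 links it to C2. In `CC(=O)OC[CH:1]=[O:4]`, the aldehyde carbon C1 carries the acetoxymethyl group and is doubly bonded to O4.

The step as drawn is `CC(=O)N[c:3]1o[cH:8][cH:5][cH:2]1.CC(=O)OC[CH:1]=[O:4]>>CC(=O)N[C@@:3]12O[C@@H:8]([CH:5]=[CH:2]1)[C@H:1](COC(C)=O)[O:4]2`. C8-C1 and C3-O4 form. C1-O4 drops to a single bond, C8-C5 drops to a single bond, C2-C3 drops to a single bond, and C5-C2 rises to a double bond. The step drawn here, read from left to right, is a hetero-Diels-Alder reaction of a diene with a heterodienophile.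

The saddle point and the minima on both sides were optimised at B3LYP-D3(BJ)/def2-SVP, and every other level is a single point on those geometries. At the saddle point the reacting atoms form a ring of six atoms, and its shape is exo, with acetoxymethyl as the reference group. How high is the barrier at each level, and how far does each single point lie from the geometry's own level?

For all that comes next, energies are given in electronic energy at B3LYP-D3(BJ)/def2-SVP in the gas phase and a barrier is counted from the separated molecules, unless something else is named. The geometry's own level yields a barrier that comes to 10.5 kcal/mol in electronic energy above the separated molecules at B3LYP-D3(BJ)/def2-SVP in the gas phase. Changing only the basis set yields a barrier that comes to 9.7 kcal/mol in electronic energy above the separated molecules at B3LYP-D3(BJ)/6-31G(d)//B3LYP-D3(BJ)/def2-SVP in the gas phase. Another functional with another basis set yields a barrier that comes to 17.4 kcal/mol in electronic energy above the separated molecules at M06-2X/def2-TZVP//B3LYP-D3(BJ)/def2-SVP in the gas phase. A further functional on that same basis set yields a barrier that comes to 18.0 kcal/mol in electronic energy above the separated molecules at ωB97X-D/def2-TZVP//B3LYP-D3(BJ)/def2-SVP in the gas phase.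

What separates the two sides of the step? The geometry's own level assigns a reaction energy of -0.6 kcal/mol in electronic energy between the separate, relaxed molecules of the two sides at B3LYP-D3(BJ)/def2-SVP in the gas phase. The single point with the other basis set assigns a reaction energy of -2.3 kcal/mol in electronic energy between the separate, relaxed molecules of the two sides at B3LYP-D3(BJ)/6-31G(d)//B3LYP-D3(BJ)/def2-SVP in the gas phase. The next single point assigns a reaction energy of -1.1 kcal/mol in electronic energy between the separate, relaxed molecules of the two sides at M06-2X/def2-TZVP//B3LYP-D3(BJ)/def2-SVP in the gas phase. The remaining one assigns a reaction energy of 0.9 kcal/mol in electronic energy between the separate, relaxed molecules of the two sides at ωB97X-D/def2-TZVP//B3LYP-D3(BJ)/def2-SVP in the gas phase.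

Now the shifts of the barrier, level by level, in the same order. For the change of basis set alone, from B3LYP-D3(BJ)/def2-SVP to B3LYP-D3(BJ)/6-31G(d)//B3LYP-D3(BJ)/def2-SVP the barrier, counted from the separated molecules, moves by 0.8 kcal/mol: the two values count as about the same; both barriers are in electronic energy in the gas phase. For the next single point, from B3LYP-D3(BJ)/def2-SVP to M06-2X/def2-TZVP//B3LYP-D3(BJ)/def2-SVP the barrier, counted from the separated molecules, rises by 6.9 kcal/mol; both barriers are in electronic energy in the gas phase. For the remaining single point, from B3LYP-D3(BJ)/def2-SVP to ωB97X-D/def2-TZVP//B3LYP-D3(BJ)/def2-SVP the barrier, counted from the separated molecules, rises by 7.5 kcal/mol; both barriers are in electronic energy in the gas phase.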